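The reactant `CC(=O)O/[CH:2]=[CH:8]/[O:3][CH2:9]/[CH:7]=[CH:5]/C` is an open chain in which an ether oxygen, O3, joins two unsaturated fragments. On one side stands a vinyl unit, C2 and C8, drawn with a double bond; C8 is bonded to O3, and C2 carries the oxygen of an acetate ester. On the other side stands an allyl unit: the methylene carbon C9 is bonded to O3, C7 sits in the middle, and C5, which bears a methyl group, closes the chain of reacting atoms. The product `CC(=O)O[C@@H:2]([C@@H:5](C)[CH:7]=[CH2:9])[CH:8]=[O:3]` shows what must happen. C2-C5 forms. O3-C9 breaks. C8-O3 rises to a double bond and gives an aldehyde, while C9-C7 rises to a double bond and gives a vinyl end. C2-C8 drops to a single bond, and C7-C5 drops to a single bond. The six reacting atoms make up a ring of six atoms at the transition state, and the shape treated is the boat.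

From the structures one would expect a sigmatropic shift that runs without an intermediate, so the forecaster expected all bond changes to fall in a single stage. The forecaster reasoned that the ester oxygen on C2 acts as a donor at a bond-forming carbon and should bring the barrier below that of the unsubstituted ether. It reasoned that the methyl group on C5 would help a little. The forecaster judged the boat to be a costlier alternative to the chair, so it expected an added cost on top of its chair estimate. The forecaster thought that cleavage of the ether bond would be eased by the developing carbonyl group and by allylic stabilisation of the departing fragment, so the breaking should run ahead of the making. The position of the transition state was expected to be midway between the two ends.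

Two conventions come before the numbers: unless something else is named, an energy here is an electronic energy at B3LYP-D3(BJ)/def2-SVP in the gas phase, and a barrier is counted from the minimum at the reactant end of the path, and the bond orders are of Wiberg's kind, in the IAO basis. The place to start is the reactant end of the stretch, with attention to the distance between the two carbon termini and to the ether bond: 2% into the stretch of the path in which the bonds change, the electronic energy at B3LYP-D3(BJ)/def2-SVP in the gas phase stands at 15.0 kcal/mol above the minimum at the reactant end of the path; C2-C5 is 2.76 Å long (bond order 0.02), O3-C9 is 1.50 Å long (0.85). The top of the profile is the next thing to ask about. The calculation finds a barrier in electronic energy above the minimum at the reactant end of the path at B3LYP-D3(BJ)/def2-SVP in the gas phase that comes to 26.7 kcal/mol. A single-point energy on the same geometry yields a barrier in electronic energy above the minimum at the reactant end of the path at ωB97M-V/def2-TZVP//B3LYP-D3(BJ)/def2-SVP in the gas phase that comes to 33.3 kcal/mol. On the height, the blind forecast of 30.0 kcal/mol for the barrier in electronic energy above the minimum at the reactant end of the path at B3LYP-D3(BJ)/def2-SVP in the gas phase lies 3.3 kcal/mol over the calculated value. Where does this summit lie along the stretch? The blind forecast that the transition state would be central holds: judged by how far the bond changes have come, the transition state is central. Beyond the summit the same two bonds are worth a second look, on the product side of the profile: 75% into the stretch of the path in which the bonds change, the electronic energy at B3LYP-D3(BJ)/def2-SVP in the gas phase stands at 16.0 kcal/mol above the minimum at the reactant end of the path; C2-C5 is 2.04 Å long (bond order 0.66), O3-C9 is 2.40 Å long (0.06). As to the sequence of the two sigma bonds, the blind forecast that O3-C9 would change before C2-C5 along the path holds: along the path C2-C5 lags behind O3-C9. Regarding the overall course, the forecast that the path would run in one stage holds: along the path the bonds change in one stage.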